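`C[Si](C)(C)C[N+:4]#[C-:3].Cl[c:6]1[n:9][n:10][c:1](Cl)[n:11][n:8]1`

Start with what sits where in the drawing. The terminal carbon C3 of the isocyanide carries a formal negative charge, and its neighbour N4 carries a formal positive charge and a trimethylsilylmethyl group. The tetrazine has a chlorine on each of C1 and C6. C1 has N10 and N11 as ring neighbours, and C6 has N8 and N9.

The step as drawn is `C[Si](C)(C)C[N+:4]#[C-:3].Cl[c:6]1[n:9][n:10][c:1](Cl)[n:11][n:8]1>>C[Si](C)(C)C/[N:4]=[C:3]1\[C@@:6]2(Cl)[N:9]=[N:10][C@:1]1(Cl)[N:11]=[N:8]2`. Two bonds form, C3-C6 and C3-C1, so C3 becomes a one-atom bridge between C1 and C6. C3-N4 is drawn as a double bond in the product, N8-N11 and N10-N9 gain double-bond character, and C6-N8, C6-N9, N11-C1 and C1-N10 drop to a single bond.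

The step drawn here, read from left to right, is a [4+1] cycloaddition of an isocyanide to a 1,2,4,5-tetrazine.

From these structures one would expect C3 to act like a carbene that gives electron density to the ring and accepts some back. The forecaster reasoned that the four ring nitrogens would make the ring poor in electrons and that the chlorines on C1 and C6 should pull its empty orbital down further. It reasoned that the silylmethyl group on N4 would push up the lone pair of C3 and so strengthen that donation. The forecaster judged the height of the barrier from this match. For the overall energy, the forecaster reasoned that two new carbon-carbon bonds and a relaxed isocyanide triple bond would be a large gain. It expected the lost ring stabilisation to cost little and the bridged skeleton with chlorines on its bridgehead carbons to cost something. The adduct should therefore lie clearly below the separated molecules.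

Now the height of the climb: unless the sentence names something else, read every energy as electronic energy at ωB97M-V/def2-TZVP on geometries from B3LYP-D3(BJ)/def2-SVP in the gas phase and every barrier as measured from the separated molecules. The calculation gives a barrier of 11.1 kcal/mol at ωB97M-V/def2-TZVP//B3LYP-D3(BJ)/def2-SVP in the gas phase, in electronic energy, above the separated molecules. The blind forecast of 14.0 kcal/mol for the barrier in electronic energy above the separated molecules at ωB97M-V/def2-TZVP//B3LYP-D3(BJ)/def2-SVP in the gas phase proved 2.9 kcal/mol too high.

Next come the same structures at other levels. On the geometries optimised at B3LYP-D3(BJ)/def2-SVP, the saddle point's and those of the minima on both sides, the barrier in electronic energy above the separated molecules in the gas phase comes to 5.5 kcal/mol at B3LYP-D3(BJ)/def2-SVP, 8.1 kcal/mol at M06-2X/6-311+G(d,p), 7.8 kcal/mol at ωB97X-D/def2-SVP and 11.1 kcal/mol at ωB97M-V/def2-TZVP. For one swap of method, from B3LYP-D3(BJ)/def2-SVP to M06-2X/6-311+G(d,p)//B3LYP-D3(BJ)/def2-SVP the barrier, counted from the separated molecules, rises by 2.6 kcal/mol; both barriers are in electronic energy in the gas phase. For the second swap, from B3LYP-D3(BJ)/def2-SVP to ωB97X-D/def2-SVP//B3LYP-D3(BJ)/def2-SVP the barrier, counted from the separated molecules, rises by 2.3 kcal/mol; both barriers are in electronic energy in the gas phase.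

Solvent comes last, with two models for each of two solvents. For the first solvent, the barrier, counted from the separated molecules, rises by 1.1 kcal/mol on the way from the gas phase into a conductor-like polarizable continuum model of toluene, at B3LYP-D3(BJ)/def2-SVP, in electronic energy. Its second model adds that the barrier, counted from the separated molecules, rises by 2.5 kcal/mol on the way from the gas phase into the SMD (solvation model based on density) continuum model of toluene, at B3LYP-D3(BJ)/def2-SVP, in electronic energy. For the other solvent, the barrier, counted from the separated molecules, rises by 1.8 kcal/mol on the way from the gas phase into a conductor-like polarizable continuum model of acetonitrile, at B3LYP-D3(BJ)/def2-SVP, in electronic energy. There, too, a second model stands beside it: the barrier, counted from the separated molecules, rises by 2.7 kcal/mol on the way from the gas phase into the SMD (solvation model based on density) continuum model of acetonitrile, at B3LYP-D3(BJ)/def2-SVP, in electronic energy.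

Where does the step lead? The path ends with a 3.1 kcal/mol reaction energy at B3LYP-D3(BJ)/def2-SVP in the gas phase, in electronic energy, between the minima at the two ends of the path. It also carries a 0.0 kcal/mol reaction energy at ωB97M-V/def2-TZVP//B3LYP-D3(BJ)/def2-SVP in the gas phase, in electronic energy, between the minima at the two ends of the path. The overall step comes to a -7.5 kcal/mol reaction energy at ωB97M-V/def2-TZVP//B3LYP-D3(BJ)/def2-SVP in the gas phase, in electronic energy, between the separate, relaxed molecules of the two sides. The blind forecast of -22.0 kcal/mol for the reaction energy in electronic energy between the separate, relaxed molecules of the two sides at ωB97M-V/def2-TZVP//B3LYP-D3(BJ)/def2-SVP in the gas phase proved 14.5 kcal/mol too low.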